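`CCOC(C)(C)[C:4]#[CH:5].C[BH:2]C>>CCOC(C)(C)/[CH:4]=[CH:5]/[B:2](C)C`

`CC(C)(F)[C:4]#[CH:5].C[BH:2]C>>CC(C)(F)/[CH:4]=[CH:5]/[B:2](C)C`

One class holds both reactions shown: taken from left to right as drawn, either one is a hydroboration of an alkyne by a free monomeric borane, boron and hydrogen adding to one side over four centres.

One swap separates the two drawings: where the ethoxy member has an ethoxy group, the fluoro member has a fluorine atom. On the left-hand side of each member stand two molecules. The first is a terminal alkyne, `[CH:5]#[C:4]C(C)(C)OCC` for the ethoxy member and `[CH:5]#[C:4]C(C)(C)F` for the fluoro member, with C4 and C5 as its alkyne carbons and C5 at the open end. The second, in both members, is the borane `C[BH:2]C`, whose boron B2 carries two methyl groups and the hydrogen H2. On the right-hand side stands one molecule: `CCOC(C)(C)/[CH:4]=[CH:5]/[B:2](C)C` for the ethoxy member, `C[B:2](C)/[CH:5]=[CH:4]/C(C)(C)F` for the fluoro member. The bonds are the same in both. New on the right-hand side are C5-B2 and C4-H2; gone is B2-H2. C5-C4 is drawn triple on the left-hand side and double on the right-hand side. Now the swapped group. It stands on none of C4, C5 or B2: on both sides of each reaction it is bonded to the carbon attached to C4, the one bearing two methyl groups. One atom lies between the group and C4, two between the group and C5. On the right-hand side, three atoms lie between the group and B2.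

A reaction energy is, for both members, the difference between the separate, relaxed molecules of the two sides, left-hand side subtracted from right-hand side; reactants and products keep the structures optimised at B3LYP-D3(BJ)/def2-SVP, where their harmonic frequencies are computed as well; what is compared throughout is the reaction energy at B3LYP-D3(BJ)/def2-SVP in the gas phase; lower means more negative or less positive, and a lower member is named only where the two differ by more than 1.0 kcal/mol; in the free energies the temperature is 298.15 K and each molecule is an ideal gas at 1 atm; both reactions join two molecules into one; the entropy lost with the free motion of two molecules enters only the free energy, with a plus sign.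

In electronic energy the ethoxy member shows a reaction energy of -55.3 kcal/mol, the fluoro member one of -57.5 kcal/mol; the fluoro member's reaction energy is the lower of the two, by 2.2 kcal/mol.

The ethoxy member has a reaction energy of -40.4 kcal/mol in free energy, the fluoro member one of -42.3 kcal/mol: the fluoro member is lower in reaction energy by 1.9 kcal/mol.

The difference, the fluoro member's reaction energy less the ethoxy member's, is what a formal exchange would cost or give: the fluoro member's reaction forwards together with the ethoxy member's backwards.

From electronic energy to free energy, +14.9 kcal/mol is the shift of the ethoxy member's reaction energy and +15.2 kcal/mol that of the fluoro member's; the difference between the two changes by 0.3 kcal/mol, from -2.2 kcal/mol to -1.9 kcal/mol.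

In this class, where 90 pairs of 68 reactions are counted, this change of the kind of energy shifts a reaction energy by 15.7 kcal/mol and the difference within a pair by 0.4 kcal/mol, median sizes; in eight pairs out of ten the difference changes by at most 0.8 kcal/mol; a lower member is named in electronic energy in 57 pairs; in free energy that member stays lower in 54, gives way in none, and the call is too close in 3; this pair was itself counted for the class.

In the case of one more pair from this class, the difference in free energy can be put equal to the one in electronic energy, a rule that is off by 0.8 kcal/mol or less eight times out of ten; in 54 of the 57 ranked pairs the lower member stays the same; one reaction energy alone shifts by 15.7 kcal/mol in the median, at least double the 0.4 kcal/mol of a difference; the 0.8 kcal/mol reflects how the differences scatter, not how accurate the harmonic treatment is.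

This pair's own difference changes by 0.3 kcal/mol between the two settings, within the rule's 0.8 kcal/mol; in electronic energy as in free energy, the lower reaction energy belongs to the fluoro member.

How often such an estimate holds was counted on some computed cases of the class; for further cases it may hold less often.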